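Student: When somebody quotes the barrier of this cycloaddition, which number do they mean?

Tutor: Start with the two molecules as drawn. In `CC[CH:8]=[N+:9]=[N-:4]` the carbon C8 carries an ethyl group and one hydrogen, and it is joined through N9 to the terminal nitrogen N4. In `COC(=O)[C:3]#[C:7]C(F)(F)F` the triple bond C7-C3 has a methyl ester group on C3 and a trifluoromethyl group on C7. The product `CC[C@@H:8]1[N:9]=[N:4][C:3](C(=O)OC)=[C:7]1C(F)(F)F` tells us what has to happen: C8-C7 forms and N4-C3 forms, and a ring closes. At the saddle point the reacting atoms form a ring of five atoms. C7-C3 drops to a double bond, and C8-N9 drops to a single bond.

How high is the climb to that one saddle point, and how does the answer depend on what is counted? A convention comes before any value: unless something else is named, an energy here is an electronic energy at ωB97M-V/def2-TZVP on geometries from B3LYP-D3(BJ)/def2-SVP in the gas phase, and a barrier is counted from the separated molecules. On that footing the computation yields a barrier of 1.6 kcal/mol in electronic energy above the separated molecules at ωB97M-V/def2-TZVP//B3LYP-D3(BJ)/def2-SVP in the gas phase.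

Now we go through the kinds of energy in turn. With the vibrations in their ground state we have a barrier of 2.7 kcal/mol in electronic energy with zero-point energy above the separated molecules at ωB97M-V/def2-TZVP//B3LYP-D3(BJ)/def2-SVP in the gas phase. The thermal correction gives a barrier of 2.2 kcal/mol in enthalpy above the separated molecules at ωB97M-V/def2-TZVP//B3LYP-D3(BJ)/def2-SVP in the gas phase. What happens at the free energy? There the same saddle point stands at a barrier of 17.7 kcal/mol in free energy (harmonic, 1 atm) above the separated molecules at ωB97M-V/def2-TZVP//B3LYP-D3(BJ)/def2-SVP in the gas phase. As a correction on the geometry's own footing, going from electronic energy to free energy (harmonic, 1 atm) at B3LYP-D3(BJ)/def2-SVP in the gas phase raises the barrier, counted from the separated molecules, by 16.1 kcal/mol. The companion value, with the soft vibrations handled differently, is a barrier of 17.3 kcal/mol in free energy (low modes after Grimme, 1 atm) above the separated molecules at ωB97M-V/def2-TZVP//B3LYP-D3(BJ)/def2-SVP in the gas phase.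

The standard state of a free energy for dissolved species is the agreed reference concentration of one mole per litre, used in place of the reference pressure of a gas. After that conversion the calculation finds a barrier of 15.4 kcal/mol in free energy (low modes after Grimme, 1 M) above the separated molecules at ωB97M-V/def2-TZVP//B3LYP-D3(BJ)/def2-SVP in the gas phase.

Next, what do other levels say about identical geometries? Side by side, keeping the structures of the saddle point and of the minima on both sides as B3LYP-D3(BJ)/def2-SVP gave them, the barrier in electronic energy above the separated molecules in the gas phase is -2.5 kcal/mol at B3LYP-D3(BJ)/def2-SVP, 4.8 kcal/mol at B3LYP/6-31G(d), -1.4 kcal/mol at M06-2X/6-31G(d), 4.0 kcal/mol at ωB97X-D/def2-TZVP and 1.6 kcal/mol at ωB97M-V/def2-TZVP. Two of these can be put as differences: going from B3LYP-D3(BJ)/def2-SVP to B3LYP/6-31G(d)//B3LYP-D3(BJ)/def2-SVP, in electronic energy in the gas phase, raises the barrier, counted from the separated molecules, by 7.3 kcal/mol, and going from B3LYP-D3(BJ)/def2-SVP to ωB97X-D/def2-TZVP//B3LYP-D3(BJ)/def2-SVP, in electronic energy in the gas phase, raises the barrier, counted from the separated molecules, by 6.5 kcal/mol.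

The surrounding medium remains. For the acetonitrile continuum, going from the gas phase to a conductor-like polarizable continuum model of acetonitrile at B3LYP-D3(BJ)/def2-SVP, in electronic energy, moves the barrier, counted from the separated molecules, by 0.9 kcal/mol, which counts as about the same. For the other solvent, going from the gas phase to a conductor-like polarizable continuum model of toluene at B3LYP-D3(BJ)/def2-SVP, in electronic energy, moves the barrier, counted from the separated molecules, by 0.4 kcal/mol, which counts as about the same, and going from the gas phase to the SMD (solvation model based on density) continuum model of toluene at B3LYP-D3(BJ)/def2-SVP, in electronic energy, moves the barrier, counted from the separated molecules, by 0.2 kcal/mol, which counts as about the same.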